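In `CN(C[CH:3](N)[OH:9])[C:5](O)=[O:1]>>CN(C[C:3](N)=[O:9])[CH:5](O)[OH:1]`, C5-H3 forms, O1-H9 forms, C3-H3 breaks and O9-H9 breaks. Sorted by what happens to the bonds, this step stands with steps that start from one molecule, from two public data sets, recomputed alike, in which likewise a carbon-hydrogen bond forms, a hydrogen-oxygen bond forms, a carbon-hydrogen bond breaks, a hydrogen-oxygen bond breaks, a carbon-oxygen single bond becomes a double bond and a carbon-oxygen double bond becomes a single bond. The class takes in which changing bonds share an atom and leaves out all else in a structure; in size the members go up to 10 non-hydrogen atoms.

What is the starting molecule? It is an open chain built on a tertiary nitrogen, which carries a methyl group, a methylene group and the carbamic acid carbon C5.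

What sits at the reacting atoms? C3 bears an amino group, the hydrogen H3, the methylene group and the hydroxyl oxygen O9, with H9 on that oxygen. C5 bears a hydroxyl group, the chain nitrogen and the double-bonded oxygen O1. C3 and C5 are linked through the methylene carbon and the chain nitrogen.

Which atoms exchange what? H3 passes from C3 to C5, and H9 passes from O9 to O1. C3-O9 rises to a double bond, and C5-O1 drops to a single bond. At the saddle point the reacting atoms form a ring of six atoms.

What is new in the product? C3 is now the carbon of a primary amide, and C5 carries two hydroxyl groups and a hydrogen on the chain nitrogen.

Geometries from B3LYP-D3(BJ)/def2-SVP; on them electronic energies in the gas phase, barriers from the minimum at the reactant end of the path. +3.6 kcal/mol: by so much this step's barrier moves from B3LYP-D3(BJ)/def2-SVP, 54.9 kcal/mol, to ωB97M-V/def2-TZVP, 58.5 kcal/mol. Eight of ten of the 80 steps of its class computed alike show a move between +1.9 kcal/mol and +5.4 kcal/mol, with a median of +3.2 kcal/mol: this step lies inside that span. For a next step of this class computed alike, add the class's median to its barrier at B3LYP-D3(BJ)/def2-SVP and allow 2.2 kcal/mol either way for the barrier at ωB97M-V/def2-TZVP: of the steps counted, eight of ten or more bear that out. This step's own barriers, 54.9 kcal/mol at B3LYP-D3(BJ)/def2-SVP and 58.5 kcal/mol at ωB97M-V/def2-TZVP, differ by 3.6 kcal/mol; the class's median added gives a sum of 58.1 kcal/mol, 0.4 kcal/mol away: within the allowance. This step belongs to the 80 steps counted.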